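What exactly happens to the atoms when this ether rearranges, and how high is its barrier?

The ring of atoms in which the bonds change comes out of the reaction as drawn: `CCC/[CH:5]=[CH:9]\[O:1][CH2:2][CH:7]=[CH2:4]>>CCC[C@H:5]([CH2:4][CH:7]=[CH2:2])[CH:9]=[O:1]`. Walk along the reactant from the propyl end. C5 carries the propyl group and is double-bonded to C9. C9 is joined to the ether oxygen O1, O1 is joined to the methylene carbon C2, C2 is joined to C7, and C7 is double-bonded to the terminal methylene carbon C4. That makes an open chain of six atoms, with a carbon-carbon double bond at each end and the oxygen between them.

Now read the product. C4 is attached to C5, and O1 is attached to C9 alone. The two ends of the chain, C5 and C4, have met, and the chain has come apart at the oxygen.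

Six bonds have to change in this step. C5-C4 forms, the one new carbon-carbon bond. O1-C2 breaks, the one bond lost. C9-O1 rises to a double bond, and C9 becomes the carbonyl carbon of an aldehyde. C5-C9 drops to a single bond. On the other arm, C2-C7 rises to a double bond, and C7-C4 drops to a single bond. C2 is now the terminal methylene carbon.

Nothing leaves, and neither structure carries a formal charge: the product is an isomer of the reactant. C5, a doubly bonded carbon in the reactant, ends up with four different groups: a hydrogen, the propyl group, the carbonyl carbon C9 and the allyl arm through C4. The product is drawn with one configuration at that centre.

At the saddle point, C5, C9, O1, C2, C7 and C4 form a ring of six atoms, and the calculation finds this ring in a chair shape.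

Energies are electronic, at B3LYP-D3(BJ)/def2-SVP; the barrier is counted from the minimum at the reactant end of the path; each number in a solvent rests on single points at the gas-phase geometries and is set against the gas phase; 0.5 kcal/mol or less counts as about the same. The calculation gives this rearrangement a barrier of 25.8 kcal/mol in the gas phase. For acetonitrile, the conductor-like model lowers the barrier by 0.9 kcal/mol; SMD lowers it by 0.5 kcal/mol: the second counts as about the same as in the gas phase. For toluene, the conductor-like model lowers the barrier by 0.5 kcal/mol; SMD lowers it by 0.3 kcal/mol: both count as about the same as in the gas phase. In the conductor-like model the barrier comes out about the same in acetonitrile and in toluene: 0.4 kcal/mol apart. By charge is meant the IAO charge. The labelled atoms are C5, C9, O1, C2, C7 and C4, the six atoms of the chain as drawn, and the bonds that change at them are C5-C4, O1-C2, C9-O1, C2-C7, C5-C9 and C7-C4. The labelled atoms bear 0.18 e more charge, whatever its sign, at the transition state than at the reactant end of the path. Take 100 steps computed alike whose labelled atoms bear over 0.10 e more charge, signs aside, at the transition state: acetonitrile in the conductor-like model lowers the barrier in 64 of them, leaves it about the same in 20 and raises it in 16; this step is among the 64 with the lower barrier; in SMD acetonitrile leaves this step's barrier about the same.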